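`Br[C:2]#[N+:5][O-:9].C1C[CH:3]=[C:4](C2OCCO2)C1`

Five atoms make up the ring in which the bonds change: C2, N5 and O9 on one side, C3 and C4 on the other. The reaction as drawn is `Br[C:2]#[N+:5][O-:9].C1C[CH:3]=[C:4](C2OCCO2)C1>>Br[C:2]1=[N:5][O:9][C@@:4]2(C3OCCO3)CCC[C@@H:3]12`.

The step drawn here, read from left to right, is a 1,3-dipolar cycloaddition of a nitrile oxide to an alkene.

One partner, `[O-:9][N+:5]#[C:2]Br`, is a short chain. Bromine sits on C2, C2 is joined to N5 by a triple bond, and O9 is bonded to N5. N5 carries a formal positive charge and O9 a formal negative charge.

The other partner, `[CH:3]1=[C:4](C2OCCO2)CCC1`, is a five-membered carbon ring with one double bond. That double bond is C3-C4. C3 bears a hydrogen, and C4 bears a further ring that holds two oxygens.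

In the product, `Br[C:2]1=[N:5][O:9][C@@:4]2(C3OCCO3)CCC[C@@H:3]12`, C2 is bonded to C3 and O9 to C4: two bonds form, C2-C3 and O9-C4, and they close a ring. C3-C4 drops to a single bond. C2-N5, a triple bond on the left, is drawn as a double bond on the right. The formal charges on N5 and O9 are gone, and the bromine stays on C2. C4 now has four bonds to heavy atoms: O9, C3, a ring methylene and the carbon of the ring with two oxygens. C3 is bonded to C2, C4, a ring methylene and its hydrogen.

The two new bonds are the ones to watch along the path. For the energies that now enter, unless the sentence names something else, read every energy as electronic energy at B3LYP-D3(BJ)/def2-SVP in the gas phase and every barrier as measured from the complex of the two partners. For the bonds, the bond orders are of Wiberg's kind, in the IAO basis.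

Where does the transition state lie? The transition state is reached at 23% of the stretch of the path in which the bonds change. Look at C2-C3 and O9-C4 at that point: at 23% of the stretch of the path in which the bonds change, the electronic energy at B3LYP-D3(BJ)/def2-SVP in the gas phase is 9.8 kcal/mol above the complex of the two partners, with C2-C3 at 2.30 Å (bond order 0.23), O9-C4 at 2.47 Å (0.15).

How high is the barrier? The calculation gives a 9.8 kcal/mol barrier in electronic energy above the complex of the two partners at B3LYP-D3(BJ)/def2-SVP in the gas phase, and beside it stands a 12.7 kcal/mol barrier in electronic energy above the complex of the two partners at ωB97M-V/def2-TZVP//B3LYP-D3(BJ)/def2-SVP in the gas phase.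

Is this transition state early or late? Early or late is judged here by the bond orders: on average the two forming bonds have come 20% of their way at the transition state (early under 40%, late over 60%), which makes it early; the place on the way, in per cent of the stretch, is a second measure. The path has a single stage.

Look again at C2-C3 and O9-C4: at 99% of the stretch of the path in which the bonds change, the electronic energy at B3LYP-D3(BJ)/def2-SVP in the gas phase is 40.6 kcal/mol below the complex of the two partners, with C2-C3 at 1.54 Å (bond order 0.97), O9-C4 at 1.63 Å (0.81).

At 99% of that stretch the path is not yet at its end: the energy there lies 9.9 kcal/mol above the minimum at the product end of the path. The step carries a reaction energy of -50.5 kcal/mol in electronic energy between the minima at the two ends of the path at B3LYP-D3(BJ)/def2-SVP in the gas phase. With the geometries unchanged, a better level, ωB97M-V/def2-TZVP, gives this step a reaction energy of -59.8 kcal/mol.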